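`C/[CH:6]=[CH:2]\N.N[CH:1]=O`

A ring of four reacting atoms at the saddle point, C1, H1, C2 and C6, holds all the bond changes of this step: `C/[CH:6]=[CH:2]\N.N[CH:1]=O>>C[CH:6]([C:1](N)=O)[CH2:2]N`. The bonds that change in this step: a carbon-carbon bond forms, a carbon-hydrogen bond forms, a carbon-hydrogen bond breaks and a carbon-carbon double bond becomes a single bond; the members of its class, steps that start from two molecules, drawn from a public data set and recomputed here, share this pattern. In the steps of one class the same bonds change and the same ones share an atom; the members have at most 10 non-hydrogen atoms. One partner is an enamine, a three-carbon chain in which a double bond joins C2 and C6. C2 carries an amino group and one hydrogen, C6 carries a methyl group and one hydrogen, and the drawing places the amino and methyl groups cis across the double bond. The other partner is formamide, in which the carbon atom C1 bears a doubly bonded oxygen atom, an amino group and the hydrogen H1. C6-C1 forms between the methyl-bearing carbon of the enamine and the carbonyl carbon of formamide. C1-H1 breaks, and C2-H1 forms at the amino-bearing carbon of the enamine. C2-C6 drops to a single bond. The product is an open-chain amide: C6 now bears C1 as a carboxamide carbon beside its methyl group, one hydrogen and C2, and C2 is a methylene carbon bearing the former H1, one further hydrogen and the amino group. B3LYP-D3(BJ)/def2-SVP for energies, geometries and harmonic frequencies alike, ideal gases at 298.15 K and 1 atm each; in this class two molecules meet at the saddle point, and barriers count from the separated molecules. The Gibbs free energy of activation is the electronic barrier plus the changes in zero-point energy and thermal enthalpy, plus the entropy term, which is minus the temperature times the change in entropy. +12.5 kcal/mol: that is the correction of this step, whose barrier is 61.0 kcal/mol in electronic energy and 73.5 kcal/mol in free energy. Taken alone the entropy term amounts to +13.7 kcal/mol; joining two freely moving molecules into one unit at the saddle point trades translation and rotation for vibration. Four in five of 72 counted steps of the class show a correction from +10.0 kcal/mol to +14.5 kcal/mol, median +12.5 kcal/mol; this step's correction lies inside that range. To estimate a further step of this class, add 12.5 kcal/mol to its electronic barrier and expect to be within 2.5 kcal/mol, as for at least four in five counted steps. Here: 61.0 kcal/mol plus 12.5 kcal/mol makes 73.5 kcal/mol, against 73.5 kcal/mol computed: 0.0 kcal/mol apart, inside the margin.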